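`C/[CH:7]=[CH:13]\N.C#[C:2][NH2:11]>>C#[C:2][CH:7](C)[CH:13](N)[NH2:11]` is the first reaction. `N[CH:5]=[CH2:3].C1[C:9](=[NH:10])[CH2:4]1>>N[CH:5]([CH3:3])[CH2:4]C[C:9]#[N:10]` is the second reaction. Which of the two has the higher barrier in electronic energy, the addition of an aminoalkyne across an enamine or the opening of a cyclopropane imine by an enamine with a hydrogen handed over, and does the same one stay higher in free energy?

I take the first reaction and go molecule by molecule. One partner is `C/[CH:7]=[CH:13]\N`. It is an enamine. C7 carries a methyl group and one hydrogen. C13 carries an amino group and one hydrogen. C7 and C13 share the double bond. The other partner is `C#[C:2][NH2:11]`. It is a terminal alkyne. C2 is the inner alkyne carbon, and the amino nitrogen N11 is bonded to it. I commit to the bond list. C7-C2 forms. C13-N11 forms. N11-C2 breaks. C13-C7 drops to a single bond. Two bonds form and one breaks. The amino group of N11 leaves the alkyne carbon and ends on C13. The ethynyl group keeps its triple bond and ends on C7. The reacting atoms C7, C2, N11 and C13 close a ring of four at the transition state. All four are carbon or nitrogen. The product is `C#[C:2][CH:7](C)[CH:13](N)[NH2:11]`. Two amino groups on one carbon, C13, are new. C7 holds a methyl group, the ethynyl group and a hydrogen.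

Now the second reaction. One partner is `N[CH:5]=[CH2:3]`. Again an enamine, here with no methyl group. C3 is the terminal methylene carbon. C5 carries the amino group. The other partner is `C1[C:9](=[NH:10])[CH2:4]1`. It is a ring of three carbons with an imine nitrogen outside the ring. C9 is the ring carbon double-bonded to N10. N10 carries H10. C4 is one of the two ring methylene carbons. The bond list again. C3-H10 forms. C5-C4 forms. N10-H10 breaks. C4-C9 breaks. C9-N10 rises to a triple bond. C5-C3 drops to a single bond. Two bonds form and two break. The reacting atoms H10, C3, C5, C4, C9 and N10 close a ring of six at the transition state. The product is `N[CH:5]([CH3:3])[CH2:4]C[C:9]#[N:10]`. The small ring is gone. An open chain ends in a cyano group made of C9 and N10. C3 has become a methyl group. C5 carries the amino group, the new methyl group and the chain through C4.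

Where are they alike? Both reactions use an enamine, and in both its double bond ends single. Both make one new carbon-carbon bond. Both keep every atom in a single product. Where do they part? In the first reaction the amino-bearing carbon C13 takes a nitrogen and its neighbour C7 takes a carbon. In the second reaction the amino-bearing carbon C5 takes a carbon and its neighbour C3 takes a hydrogen. The first reaction moves an amino group and keeps a triple bond. The second reaction opens a ring and makes a triple bond.

I count bonds to hydrogen off the drawings. The methyl enamine has seven and the aminoalkyne three, ten for the pair. The plain enamine has five and the cyclopropane imine five, ten again. In the first reaction all ten stay where they are. In the second reaction nine stay, and H10 changes its partner from N10 to C3.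

Reading the two lists of changing bonds side by side, one or more of the bonds that form or break in the second reaction end at a hydrogen atom, in the first reaction none does; both start from two molecules and end as one. All barriers here stand at ωB97M-V/def2-TZVP on geometries from B3LYP-D3(BJ)/def2-SVP in the gas phase; each barrier is counted from the separated molecules. Temperature 298.15 K; zero-point and thermal terms from a frequency calculation at B3LYP-D3(BJ)/def2-SVP. The first reaction's barrier in kcal/mol: electronic energy 37.8; with zero-point energy 40.4; enthalpy 38.7; free energy (harmonic, 1 atm) 53.0; free energy (low modes after Grimme, 1 M) 51.2. The second reaction's barrier in kcal/mol: electronic energy 42.0; with zero-point energy 40.3; enthalpy 39.9; free energy (harmonic, 1 atm) 51.5; free energy (low modes after Grimme, 1 M) 50.1. From 1 atm to 1 M both free-energy barriers fall by 1.9 kcal/mol at 298.15 K (RT ln 24.46): in each reaction two molecules become one saddle point. The low modes' treatment after Grimme moves the first reaction's barrier by +0.1 and the second's by +0.5 kcal/mol in the last step, apart from the standard state.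

For the hydrogen handover and the four-ring addition, adding zero-point energy moves the second reaction's barrier by -1.7 and the first reaction's by +2.6 kcal/mol: the second reaction's step is the lower by 4.3 kcal/mol. With N10-H10 breaking and C3-H10 forming in view, the first reaction has ten modes above 2,500 cm-1 in the two separate molecules and ten at the saddle point; the second has ten and nine; in both the first count equals the number of bonds to hydrogen atoms. Sorting the hydrogen stretches from everything else, the modes above 2,500 cm-1 move the first reaction's barrier by -1.1 and the second's by -5.2 kcal/mol: the second reaction's part is the lower by 4.1 kcal/mol; all other modes together move the first's by +3.7 and the second's by +3.5 kcal/mol. I put my two beside other pairs: as in 72 of 100 pairs of this kind, the reaction with a hydrogen among the atoms whose bonds form or break has the lower zero-point step. The modes above 2,500 cm-1 are the stretches of the bonds to hydrogen; in the second reaction the hydrogen whose bond breaks has no such stretch at the saddle point, and that stretch's zero-point energy comes off the barrier. Next I put the alkyne-and-amine addition beside its relatives: among the 346 reactions from two molecules with no hydrogen among the atoms whose bonds form or break, whose changing bonds close a ring of four, the zero-point step has a median of +1.3 and its first and last tenth at +0.5 and +2.3 kcal/mol: the first reaction's, +2.6 kcal/mol, lies above the last. Then comes the nitrogen-to-carbon handover of H10 beside its own relatives: the second reaction's zero-point step, -1.7 kcal/mol, lies below the first tenth of the 121 reactions from two molecules, where a hydrogen goes from nitrogen to carbon: median -0.2, first and last tenth -1.4 and +0.7 kcal/mol. Back to my opening question on the addition and the ring opening: the second reaction's barrier is the higher by 4.2 kcal/mol in electronic energy and the lower by 1.1 kcal/mol in free energy (low modes after Grimme, 1 M): the two have changed places.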